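Which bonds change in `C/[N:7]=[N+:9](\C)[N-:2]C.COC(=O)[CH:8]=[CH2:4]>>COC(=O)[C@@H:8]1[N:2](C)[N:9](C)[N:7](C)[CH2:4]1`, and what barrier does this step have?

The ring of atoms in which the bonds change has five members at the saddle point: N7, N9 and N2 of the azimine `C/N=[N+](\C)[N-]C`, with C4 and C8 of the alkene `C=CC(=O)OC`. The step drawn here, read from left to right, is a 1,3-dipolar cycloaddition of an azimine to an alkene.

The azimine is a chain of three nitrogens, each bearing one methyl group. N7 is joined to N9 by a double bond, and N9, with the formal positive charge, is joined by a single bond to N2, which has the formal negative charge. In the alkene, C4 is a methylene end, and C8 bears one hydrogen and the methoxycarbonyl group. Two bonds form: N7-C4 and N2-C8. N7-N9 drops to a single bond, and C4-C8 drops to a single bond. The transition state is endo, with the ester carbonyl group s-cis to the reacting C4-C8 double bond. The product `COC(=O)[C@H:8]1[CH2:4][N:7](C)[N:9](C)[N:2]1C` has a new uncharged five-membered ring of three nitrogens and two carbons, with C8 as a stereocentre bearing the methoxycarbonyl group.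

In this class two molecules meet at the saddle point; level, geometries and harmonic frequencies: B3LYP-D3(BJ)/def2-SVP, gas phase; both barriers count from the separated molecules. No vibration is ever at rest; what all of them keep at absolute zero is the zero-point energy, and its change enters the barrier. This step's barrier goes from 5.9 kcal/mol in electronic energy to 7.6 kcal/mol with zero-point energy: by +1.7 kcal/mol. +1.6 kcal/mol is the median correction over 198 of the class's steps, and +1.2 kcal/mol to +2.0 kcal/mol holds four in five of them; the step told here lies inside that range. For a further step of the class: its electronic barrier plus 1.6 kcal/mol, margin 0.4 kcal/mol: enough in at least four of five counted steps. This step's own sum, 7.5 kcal/mol, misses the computed 7.6 kcal/mol by 0.1 kcal/mol: inside the margin.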